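Here are the drawn structures: `C1[C@@]2([C@H]1[C@@H](C)[C@@H]([OH:5])C2)C(C)C.C(C)([C:3](=O)[n+:7]1ccc(N2CCCC2)cc1)C.O=[C:9](C)[O-:6]>>C([C:3](=O)[O:5][C@H]1C[C@@]2(C[C@@H]2[C@H]1C)C(C)C)(C)C.C[C:9](=O)[OH:6].C1CCN(c2cc[n:7]cc2)C1`. As drawn, the step is an acyl transfer from an acyl pyridinium ion to an alcohol, with a carboxylate taking the proton. The substrate is a secondary alcohol, with O5 bearing H5. Its carbon skeleton joins a three-membered ring to a five-membered ring, and an isopropyl group stands on a carbon shared by both rings. The isobutyryl pyrrolidinopyridinium carries the acyl carbon C3 on the ring nitrogen N7, and N7 holds the formal positive charge. A pyrrolidine ring stands at the pyridine ring position across from N7. The acetate has its formal negative charge on O6, bonded to C9. Across the arrow, O5-C3 and H5-O6 form; C3-N7 and O5-H5 break. The products are the isobutyrate ester, acetic acid and the neutral pyridine.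

What could be made of this from the drawing alone? The forecaster was shown the drawings, the changing bonds, the method and the questions, and no number. The forecaster reasoned that the pyrrolidino group donated strongly into the ring. That should make the acyl pyridinium less electrophilic and a poorer leaving group than an unsubstituted pyridinium. The isobutyryl branch and the ring-bound secondary alcohol should add cost as C3 becomes tetrahedral. The forecaster pictured acetate in the gas phase as part of a tight ion pair and expected that attraction to be partly paid for as the charge is neutralised. The forecaster thought that negative charge on O5 next to C3 would help. The forecaster judged that the electronic barrier would only reflect bond reorganisation.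

For the proton the forecaster reasoned that acetate was a far weaker base than an alkoxide and that a naked alkoxide would never persist. H5 should therefore sit shared but closer to O6 in the transition state, with O5-H5 stretched. The forecaster expected a transition state late in proton transfer. The forecaster expected O5 to bond to C3 only as O5 gained alkoxide character.

Now to the calculation. Behind both geometries and energies stands OrbMol v2, a neural network potential. The potential was built to copy ωB97M-V with def2-TZVPD. Every electronic energy includes a correction from a small network taught on similar steps at the potential's target DFT level. The scale is gas-phase electronic energy, from the minimum at the start of the path; at the reactant end the molecules lie together as one complex.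

For this step the computation shows an 11.1 kcal/mol barrier. The blind guess of 13.0 kcal/mol for the barrier proved 1.9 kcal/mol too high. The step as a whole comes with an energy change of -15.7 kcal/mol between the path's two minima, with the products together as one complex. The barrier is counted from a single conformer and arrangement of the partners, and a lower one is not ruled out.

Turning to the geometry, the link between the acyl carbon and the ring nitrogen shows C3-N7 at 1.46 Å at the path's start and a C3-N7 distance of 1.54 Å at the saddle. The new bond to the alcohol oxygen has an O5-C3 distance of 1.92 Å at the transition state and an O5-C3 distance of 1.36 Å at the end of the path.

Bond orders are of Wiberg's kind, from GFN2-xTB. Around the acyl carbon stand an O5-C3 bond order of 0.37 at the saddle and a C3-N7 bond order of 0.81. Within the acetate the computed structure shows a C9-O6 bond order of 1.28. Around the proton stand an H5-O6 bond order of 0.48 and an O5-H5 bond order of 0.35.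

That leaves the proton's own distances. The bond to the acetate oxygen comes with H5-O6 of length 1.16 Å at the transition state and an H5-O6 distance of 0.97 Å at the path's product end. The blind forecast of 1.13 Å for H5-O6 at the saddle lay 0.03 Å too short. On the alcohol side the computed structures have O5-H5 at 1.00 Å at the path's reactant end and an O5-H5 distance of 1.26 Å in the transition structure. The forecast of 1.29 Å for O5-H5 turned out 0.03 Å too long. Zero-point energy is left out of the electronic energies, while a hydrogen moves in this step. At the end of this path the pyridine has left the carbon; a shallow tetrahedral adduct on the way is not ruled out at the reference level.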